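At the reactant end of the path, before any bond has started to change, the reaction stands as drawn: `CC(=O)/[CH:4]=[N+:2](/C)[O-:5].C[C:1]([N+](=O)[O-])=[CH2:6]>>CC(=O)[C@H:4]1[N:2](C)[O:5][C@@:1](C)([N+](=O)[O-])[CH2:6]1`. As drawn, from left to right, this step is a 1,3-dipolar cycloaddition of a nitrone to an alkene.

The nitrone `CC(=O)/[CH:4]=[N+:2](/C)[O-:5]` offers a chain of three reacting atoms, C4, N2 and O5. C4 is double-bonded to N2, which carries the formal positive charge, and O5 is singly bonded to N2 and carries the formal negative charge. C4 bears one hydrogen and an acetyl group, attached through its carbonyl carbon, so a carbon-oxygen double bond stands one atom away from the reacting carbon. N2 bears a methyl group. The alkene `C[C:1]([N+](=O)[O-])=[CH2:6]` offers the double bond C6-C1. C6 is a methylene end with two hydrogens. C1 bears no hydrogen; its two substituents are a methyl group and a nitro group, the latter attached through its nitrogen. Both substituents of the alkene therefore sit on one reacting carbon, and the other reacting carbon has none.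

Two bonds form in this step. C4-C6 is a new bond between the nitrone carbon and the methylene end, and O5-C1 is a new bond between the nitrone oxygen and the carbon that bears the methyl and nitro groups. No bond breaks as drawn: C4-N2 drops to a single bond, and C6-C1 drops to a single bond. The bond between N2 and O5 is drawn single in the nitrone and in the product alike, while N2 and O5 carry no formal charge in the product. The nitro group keeps its own formal charges throughout.

The product `CC(=O)[C@@H:4]1[CH2:6][C@:1](C)([N+](=O)[O-])[O:5][N:2]1C` contains a saturated five-membered ring, whose atoms run C4, N2, O5, C1, C6 and back to C4. In that ring C4 bears the acetyl group and one hydrogen, N2 the methyl group, C1 the methyl and nitro groups, and C6 two hydrogens. C1 and C4 are stereocentres in the structure as drawn. The transition state of the calculation is exo, with the acetyl carbonyl group s-trans to the C4-N2 double bond, and the reacting atoms form a ring of five atoms in it.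

Counted from the complex of the two partners, the energies are electronic, at B3LYP-D3(BJ)/def2-SVP in the gas phase; how far a bond has come is measured by the share made of its change in Wiberg bond order from end to end of the path. 15.6 kcal/mol is the barrier, -20.9 kcal/mol the reaction energy. The saddle point in numbers: C4-C6 2.06 Å (bond order 0.46) and O5-C1 2.20 Å (bond order 0.28). 37%: so far, on the mean, the two forming bonds have come at the saddle point; over 415 steps of the class, computed alike, the median is 39%, and the middle eight tenths run from 30% to 42%: this step lies inside that span. Halved at the median of their reaction energies, -20.9 kcal/mol, these steps show a median of 37% at the saddle points of the more downhill half and of 41% in the other half: in this class the bonds have come less far at the saddle points of the more downhill steps; this step is of the more downhill half. Its class beside two others computed alike, in the order of their median reaction energies; each gives that median and the median of how far the bonds have come at the saddle points: 3,848 steps of the kind a Diels-Alder reaction: -34.9 kcal/mol, 35%; this step's own class, 415 steps: -20.9 kcal/mol, 39%; 46 steps of the kind a 1,3-shift of a silyl group from nitrogen to oxygen: +9.2 kcal/mol, 51%. Eight of ten or more of the steps of this step's class keep within 9 points of its median; allow for as much on a next step of the class; less far the more downhill that next step is.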